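What sits at the reacting atoms? The reaction as drawn is `Cc1ccc([C:5](=[O:8])[CH:3]=[C:10]=[O:1])cc1.CO[C:4]#[CH:6]>>CO[c:4]1[o:8][c:5](-c2ccc(C)cc2)[cH:3][c:10](=[O:1])[cH:6]1`. As drawn, from left to right, this step is a [4+2] cycloaddition of an alpha-oxoketene with an alkyne to a 4H-pyran-4-one.

Which groups does the alpha-oxoketene carry? C5 bears an aryl ring with a methyl group in the para position, and O8 is its carbonyl oxygen. C3 bears one hydrogen and stands between C5 and C10. C10 is the ketene carbon, double-bonded to C3 and to O1, and it bears no further group.

And the alkyne? C4 and C6 are joined by the triple bond. C4 bears a methoxy group, attached through the oxygen of that group, and C6 bears one hydrogen. The two alkyne carbons therefore carry different groups.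

Which new bonds join the two molecules? Two bonds form. O8-C4 is a new bond between the ketone oxygen and the methoxy-bearing alkyne carbon. C10-C6 is a new bond between the ketene carbon and the hydrogen-bearing alkyne carbon. No atom is lost from either molecule.

Which of the existing bonds change? O8-C5 drops to a single bond. C3-C10 drops to a single bond. C5-C3 rises to a double bond. C4-C6 drops to a double bond.

What is new in the product? It has a six-membered ring of one oxygen and five carbons. O8 is now the ring oxygen, flanked by the aryl-bearing C5 and the methoxy-bearing C4. C10 is now a ring carbon, bonded to C3 and C6, and carries O1 as a carbonyl oxygen across the ring from O8.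

Both barriers are electronic energies in the gas phase, counted from the separated molecules, on geometries from B3LYP-D3(BJ)/def2-SVP. The barrier of this step: 3.2 kcal/mol at B3LYP-D3(BJ)/def2-SVP; 10.2 kcal/mol at ωB97M-V/def2-TZVP; the move, +7.0 kcal/mol. That move has a median of +7.4 kcal/mol in its class (127 steps computed alike) and runs from +6.1 kcal/mol to +8.2 kcal/mol in eight of ten: this step lies inside that span. For a next step of this class computed alike: add the class's median to the barrier at B3LYP-D3(BJ)/def2-SVP and allow for 1.3 kcal/mol: in eight of ten or more of these steps the sum lay that near the barrier at ωB97M-V/def2-TZVP. This step's own sum, 10.6 kcal/mol, misses its barrier at ωB97M-V/def2-TZVP by 0.4 kcal/mol: within the allowance; taken as it is, the barrier at B3LYP-D3(BJ)/def2-SVP misses that at ωB97M-V/def2-TZVP by 7.0 kcal/mol; this step is itself among the 127 steps counted.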